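Which of the bonds in play has come furthest when this step reaches its transition state? The step as drawn is `CC(C)(c1ccccc1)[C:9]#[CH:3].C[B:2](Cl)[Cl:6]>>CC(C)(c1ccccc1)/[C:9](=[CH:3]/[B:2](C)Cl)[Cl:6]`. The step drawn here, read from left to right, is a haloboration of an alkyne, boron and the halogen adding to one side over four centres. Partner A is `[CH:3]#[C:9]C(C)(C)c1ccccc1`, which bears C3 and C9, and partner B is `C[B:2](Cl)[Cl:6]`, which bears B2 and Cl6. C3 is the terminal alkyne carbon and carries a hydrogen, which stays in place. C9 is the internal alkyne carbon, attached to a quaternary carbon with two methyl groups and a phenyl ring. B2 carries one methyl group and two chlorine atoms; the methyl group and one chlorine remain on boron, and Cl6 is the chlorine that migrates to C9. Two bonds form, C3-B2 and C9-Cl6, and one breaks, B2-Cl6, while the triple bond C3-C9 becomes the double bond of the product.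

Which way do electrons flow between the partners? Of the two possible pairings of frontier orbitals, the gap from the HOMO of partner B to the LUMO of partner A at B3LYP-D3(BJ)/def2-SVP, 8.1 eV, is larger than the gap from the HOMO of partner A to the LUMO of partner B at B3LYP-D3(BJ)/def2-SVP, 5.6 eV. The charges are IAO charges and the bond orders are of Wiberg's kind, in the IAO basis, at B3LYP-D3(BJ)/def2-SVP. Charge passes between the partners on the way up: partner A has given up 0.38 e of charge at the transition state. The atom that takes the chlorine, C9, carries -0.02 e on C9 at the reactant end of the path and then 0.22 e on C9 at the transition state. The migrating chlorine shows -0.06 e on Cl6 at the reactant end of the path and then -0.23 e on Cl6 at the transition state.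

How long are the three bonds at the saddle point? The optimised structure has lengths of 1.67 Å for C3-B2 and 2.53 Å for C9-Cl6 and 1.97 Å for B2-Cl6. The path starts with B2-Cl6 measuring 1.77 Å at the reactant end of the path. Its other end has C3-B2 measuring 1.55 Å at the product end of the path and C9-Cl6 measuring 1.76 Å.

How far has each bond come in terms of bond order? C3-B2 has covered 67% of the way to its product bond order at the transition state. C9-Cl6 has covered 19% of the way to its product bond order, and B2-Cl6 has covered 36% of the way to its product bond order. The opening question now has its answer: C3-B2 is further along than C9-Cl6 at the transition state, and at the transition state, B2-Cl6 is less advanced than C3-B2. Where on the path does this point lie? Here the transition state is central, and the three forming and breaking bonds have made 41% of their change in bond order on average at the transition state.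

How high is the climb to this structure, and where does the step end? Energies are given in electronic energy at ωB97M-V/def2-TZVP//B3LYP-D3(BJ)/def2-SVP in the gas phase and a barrier is counted from the separated molecules, unless something else is named. The calculation gives the step a barrier that comes to 11.6 kcal/mol in electronic energy above the separated molecules at ωB97M-V/def2-TZVP//B3LYP-D3(BJ)/def2-SVP in the gas phase. The step closes with a reaction energy of -17.5 kcal/mol in electronic energy between the separate, relaxed molecules of the two sides at ωB97M-V/def2-TZVP//B3LYP-D3(BJ)/def2-SVP in the gas phase.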